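Notes for later, groups at the reacting atoms straight off the drawing: `CC(=O)[C@:8]1(C(F)(F)F)[CH2:1][C:3](=O)[O:5]1>>CC(=O)[C:8](C(F)(F)F)=[CH2:1].O=[C:3]=[O:5]`. As drawn, from left to right, this step is a loss of carbon dioxide from a beta-lactone ([2+2] cycloreversion to an alkene).

C8 carries four groups and no hydrogen: the ring oxygen O5, the ring methylene C1, an acetyl group and a trifluoromethyl group. It is drawn with a defined configuration, and it is the one stereocentre in the molecule. The acetyl carbonyl carbon is bonded straight to C8, and the three fluorines sit on the carbon of the trifluoromethyl group, also bonded to C8. C1 is a plain methylene: two hydrogens, with C8 and C3 as its neighbours. C3 is the lactone carbonyl carbon. It holds its outer oxygen by a double bond, and its single bonds run to C1 and O5. O5 links C3 to C8.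

Walking round the lactone, the ring has four members, three carbons and one oxygen. All four bonds that change lie in that ring. C1-C3 breaks, which cuts the methylene from the carbonyl carbon. C8-O5 breaks, which cuts the ring oxygen from the substituted carbon. These two are opposite edges of the ring and share no atom. The other two edges, C1-C8 and O5-C3, are single in the reactant. C1-C8 rises to a double bond, and O5-C3 rises to a double bond. The bonds inside the acetyl and trifluoromethyl groups stay as drawn on both sides of the arrow.

New on the right are the alkene `[CH2:1]=[C:8](C(C)=O)C(F)(F)F`, where C8 bears the acetyl and trifluoromethyl groups and a double bond to a terminal methylene, and `O=[C:3]=[O:5]`, where C3 bears two double bonds to oxygen. The alkene has no stereocentre.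

B3LYP-D3(BJ)/def2-SVP, gas phase, for energies, geometries and harmonic frequencies alike; in this class one molecule passes through the saddle point, and both barriers count from the reactant at its lowest located minimum. Added here is the change in zero-point energy, the energy that a molecule's vibrations keep even at absolute zero. In electronic energy 41.6 kcal/mol, with zero-point energy 39.5 kcal/mol: this reaction's correction comes to -2.1 kcal/mol. In the 170 reactions counted for this class the median correction is -2.4 kcal/mol, four in five from -2.8 kcal/mol to -2.0 kcal/mol. What to try on a further reaction of the class: take off 2.4 kcal/mol, allow a margin of 0.4 kcal/mol; at least four cases in five stayed inside that. Here: 41.6 kcal/mol less 2.4 kcal/mol leaves 39.2 kcal/mol, against 39.5 kcal/mol computed: 0.3 kcal/mol apart, inside the margin.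

How often such an estimate holds was counted on some computed cases of the class; for further cases it may hold less often.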